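Student: When these two imines meet, which hydrogens move, and how high is the climb?

Start with what the drawings show. The acceptor is `C[N:9]=[CH2:3]`: N9 carries a methyl group and is doubly bonded to the methylene carbon C3. The other partner is `C/N=[CH:5]\[CH3:7]`: C5 is the imine carbon, it carries H5, and next to it sits the methyl carbon C7, one of whose hydrogens is H7. The products are `CN=[C:5]=[CH2:7]` and `C[NH:9][CH3:3]`. Reading one side against the other, C3-H7 forms and N9-H5 forms, while H7-C7 breaks and H5-C5 breaks. C7-C5 rises to a double bond and C3-N9 drops to a single bond. At the transition state the reacting atoms close a ring of six.

What would one expect with no computer at hand? The forecaster reasoned that both hydrogens travel against the charge pattern of the acceptor's double bond. It reasoned that the methyl hydrogen is the more protic one yet goes to carbon, while the forecaster thought the hydrogen on the imine carbon the more hydridic one although it goes to nitrogen. The forecaster argued further that the hydrogen-giving partner must be forced toward a cumulated geometry, so the barrier should exceed that of an ordinary hydrogen shift. Because the two transfers are electronically unequal, the forecaster expected one hydrogen to run ahead of the other, so that the path would have two stages. For H5 alone, the forecaster pictured one atom moving between two heavy atoms, so its old bond and its new bond should change together. The forecaster judged the overall exchange to be mildly costly, so the transition state should sit near the middle of the path.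

Now the calculation. Two conventions come beforehand: unless something else is named, an energy here is an electronic energy at B3LYP-D3(BJ)/def2-SVP in the gas phase, and a barrier is counted from the complex of the two partners; and the bond orders are of Wiberg's kind, in the IAO basis.

Look at the reactant end and ask where the two hydrogens stand between their old and new partners: at 4% of the stretch of the path in which the bonds change the electronic energy at B3LYP-D3(BJ)/def2-SVP in the gas phase is 22.6 kcal/mol above the complex of the two partners, with C3-H7 at 1.98 Å (bond order 0.04), N9-H5 at 1.67 Å (0.09), H7-C7 at 1.10 Å (0.92), H5-C5 at 1.10 Å (0.84).

Next, the top of the path. The calculation finds a 58.1 kcal/mol barrier in electronic energy above the complex of the two partners at B3LYP-D3(BJ)/def2-SVP in the gas phase. Right beside it stands a 66.3 kcal/mol barrier in electronic energy above the complex of the two partners at ωB97M-V/def2-TZVP//B3LYP-D3(BJ)/def2-SVP in the gas phase. On the height, then, the blind forecast of 42.0 kcal/mol for the barrier in electronic energy above the complex of the two partners at B3LYP-D3(BJ)/def2-SVP in the gas phase came out 16.1 kcal/mol too low.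

Where along the path is that top? The transition state lies at 60% of the stretch of the path in which the bonds change. The blind forecast that the transition state would be central holds: judged by how far the bond changes have come, the transition state is central.

How do the four bonds to hydrogen compare there? For the two new bonds, at the transition state, C3-H7 is less advanced than N9-H5. For the two old bonds, H5-C5 is further along than H7-C7 at the transition state.

Does this amount to separate phases? Regarding the shape of the path, the blind forecast that the path would run in two stages does not hold: along the path the bonds change in one stage. As to the sequence of the two bonds at H5, the forecast that the two bonds would change together along the path is left without a verdict here.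

Finally, look at the same four distances at the product end, where the amine and the cumulated partner are drawn: at 97% of the stretch of the path in which the bonds change the electronic energy at B3LYP-D3(BJ)/def2-SVP in the gas phase is 35.8 kcal/mol above the complex of the two partners, with C3-H7 at 1.09 Å (bond order 0.88), N9-H5 at 1.03 Å (0.87), H7-C7 at 1.83 Å (0.07), H5-C5 at 1.89 Å (0.05).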